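Question: for `[H]/N=[C:9](\[C:2](N)=[C:5](/C)O)[CH3:7]>>C[C:5](O)([C:2](N)=[C:9]=N)[CH3:7]`, what would a reader of the bare structures forecast for the transition state and the barrier, and what does the calculation give?

The forecaster thought at once of a methyl group that changes its place on a chain of three carbon atoms. What can be read off the drawn structures is this. In the reactant `[H]/N=[C:9](\[C:2](N)=[C:5](/C)O)[CH3:7]` the methyl carbon C7 is bonded to C9, the carbon that is double-bonded to nitrogen. In the product `C[C:5](O)([C:2](N)=[C:9]=N)[CH3:7]` C7 is bonded to C5, the carbon that bears the hydroxyl group and a further methyl group. C7-C5 forms and C7-C9 breaks. C2, which bears the amino group, is bonded to both C9 and C5, so the reacting atoms C7, C9, C2 and C5 make a ring of four at the saddle point.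

The forecaster reasoned that a saturated carbon moved over the middle atom would have poor orbital overlap on both sides. It reasoned that such a transition state would be electronically unfavourable, and it expected the barrier to exceed those of polar or allowed pericyclic steps. The forecaster judged that the substituents would do nothing to help. It thought that some carbanion character on the methyl carbon could arise, but that nothing in the molecule would stabilise it. For the geometry, the forecaster pictured the methyl group roughly symmetrically above C2, and it expected the forming bond to be the shorter of the two partial bonds. The transition state was expected to be central.

Now the calculation, geometry before energy. The saddle point shows C7-C5 at 2.24 Å and C7-C9 at 2.09 Å at the transition state. The forecast that the forming bond would be the shorter of the two does not hold. A word on definitions is needed next: bond orders are Wiberg bond orders in the IAO basis and charges are IAO charges, at B3LYP-D3(BJ)/def2-SVP on the data set's geometries. The two partial bonds to the methyl carbon come out as a C7-C5 bond order of 0.37 at the transition state and a C7-C9 bond order of 0.44. On how much of its change each has made: C7-C5 stands at 37% of its change in bond order, and C7-C9 stands at 56% of its change in bond order. For the pair as a whole, on average the two forming and breaking bonds stand at 47% of their change in bond order. The carbon frame under the methyl group has a C2-C9 bond order of 1.42 and a C2-C5 bond order of 1.19. The calculation also gives a synchronicity of 0.79 at the transition state. The charges speak to the question of carbanion character: the calculation gives C7 with a charge of -0.50 e at the transition state, beside C9 with a charge of 0.17 e and C5 with a charge of 0.26 e.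

The energies need their convention: unless something else is named, an energy here is an electronic energy at B3LYP-D3/TZVP in the gas phase, and a barrier is counted from the reactant as the data set optimised it on its own. The RGD1 data set reports no path followed from this saddle point at a DFT level; it assigned the saddle point to this reaction with a trained classifier; the energies, at B3LYP-D3/TZVP, are the set's own, and the bond orders and charges are ours, at B3LYP-D3(BJ)/def2-SVP on the set's geometries. For the forward direction the calculation gives an 87.8 kcal/mol barrier in electronic energy at B3LYP-D3/TZVP in the gas phase (above the reactant as the data set optimised it on its own). Between the two sides it gives a 16.2 kcal/mol reaction energy in electronic energy at B3LYP-D3/TZVP in the gas phase (between the molecules of the two sides, each as the data set optimised it on its own). For the way back it gives a 71.6 kcal/mol reverse barrier in electronic energy at B3LYP-D3/TZVP in the gas phase (above the product as the data set optimised it on its own).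

The verdicts come item by item. On the forming bond: the blind forecast of 2.02 Å for C7-C5 at the transition state is 0.22 Å shorter than the calculated value. On the breaking bond: the forecast of 2.10 Å for C7-C9 is 0.01 Å longer than the calculated value and counts as a hit. On the position of the transition state: the blind forecast that the transition state would be central holds: the transition state is central. On the barrier: the blind forecast of 65.0 kcal/mol for the barrier in electronic energy at B3LYP-D3/TZVP in the gas phase (above the reactant as the data set optimised it on its own) lies 22.8 kcal/mol under the calculated value.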